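`FC(F)[CH2:5]/[CH:1]=[CH:2]\[CH:4]=[CH:10]/[CH:6]=[CH2:9]>>FC(F)/[CH:5]=[CH:1]/[CH:2]=[CH:4]\[CH:10]=[CH:6]/[CH3:9]`

`NC(=O)[CH2:5]/[CH:1]=[CH:2]\[CH:4]=[CH:10]/[CH:6]=[CH2:9]>>NC(=O)/[CH:5]=[CH:1]/[CH:2]=[CH:4]\[CH:10]=[CH:6]/[CH3:9]`

Each of the two reactions drawn here, read from left to right, is a [1,7]-sigmatropic hydrogen shift.

The single change between the two structures is the group on C5: a difluoromethyl group in the difluoromethyl member, a carbamoyl group in the carbamoyl member. Each reactant is an open-chain triene whose backbone of seven carbon atoms runs C5, C1, C2, C4, C10, C6, C9. C5 is the saturated end of this backbone and bears H5 beside the varied group; C9 is the methylene end. The drawn double bonds lie between C1 and C2, between C4 and C10, and between C6 and C9. The same atoms react in both members. H5-C9 forms and H5-C5 breaks. In the same step, C5-C1, C2-C4 and C10-C6 each rise to a double bond, and C1-C2, C4-C10 and C6-C9 each drop to a single bond. The varied group stands directly on a reacting atom: C5 is the carbon at which H5-C5 breaks, six bonds along the backbone from C9. Each product is again an open-chain triene. In it, C9 ends the chain as a methyl carbon that holds the former H5, and C5 is a doubly bonded carbon that still bears the varied group.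

Every barrier below is an electronic energy at B3LYP-D3(BJ)/def2-SVP; both members' barriers are counted from the reactant at its lowest located minimum; the energies in both media rest on the geometries optimised in the gas phase; no lower barrier is named where the two lie within 1.0 kcal/mol. The barriers in the gas phase are 21.8 kcal/mol for the difluoromethyl member and 18.9 kcal/mol for the carbamoyl member; the carbamoyl member's is the lower by 2.9 kcal/mol. The difluoromethyl member comes to a barrier of 22.1 kcal/mol in a conductor-like polarizable continuum model of toluene, the carbamoyl member to one of 18.9 kcal/mol: the carbamoyl member has the lower barrier, by 3.2 kcal/mol. Between the gas phase and the conductor-like model of toluene the two barriers move by +0.3 kcal/mol (the difluoromethyl member) and 0.0 kcal/mol (the carbamoyl member); the carbamoyl member's barrier less the difluoromethyl member's makes a gap of -2.9 kcal/mol before the change and of -3.2 kcal/mol after, a move of 0.3 kcal/mol. Across 164 counted pairs of 66 reactions in this class, the sizes of the moves have these medians: 0.3 kcal/mol for a barrier, 0.1 kcal/mol for a gap; for eight of ten gaps the move is 0.3 kcal/mol or less; among the 102 pairs with a called gap in the gas phase the order is the same in the conductor-like model of toluene for 98, the other way round for none and too close to call for 4; this pair is one of those counted. As for a further pair of this class, the estimate of the gap in the conductor-like model of toluene is the gap in the gas phase, to within 0.3 kcal/mol in eight cases of ten; against a gap's 0.1 kcal/mol, a barrier's own median move is 0.3 kcal/mol: twice as much or more; what is counted is what the change of medium does to a pair's gap, not the error of the continuum model. Here the gap moves by 0.3 kcal/mol, which is within the allowance of 0.3 kcal/mol; the pair's order holds: the carbamoyl member has the lower barrier in the gas phase and in the conductor-like model of toluene.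

How often such an estimate holds was counted on some computed cases of the class; for further cases it may hold less often.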